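`C[C:3](=[CH2:1])[N-:4][N+:7]#[C:5]c1ccoc1>>C[C:3]1=[N:4][N:7]=[C:5](c2ccoc2)[CH2:1]1`

`C[C:3](=[CH2:1])[N-:4][N+:7]#[C:5]c1cccc(F)c1>>C[C:3]1=[N:4][N:7]=[C:5](c2cccc(F)c2)[CH2:1]1`

Each of the two reactions drawn here, read from left to right, is a 1,5-electrocyclisation of an N-vinyl nitrile imine.

Same in both reactions: a chain of five atoms, C1, C3, N4, N7, C5, with a methyl group on C3. C1 is the methylene end, double-bonded to C3. C3 is bonded to N4, which carries the negative formal charge. N4 is bonded to N7, which carries the positive formal charge and a triple bond to C5. The chain closes by joining its two ends. One bond forms, C5-C1, and none breaks as drawn. The rest is a shift of bond types: C3-C1 drops to a single bond, N4-C3 rises to a double bond, and C5-N7 goes from triple to double. The formal charges are gone in the product. Each product is a neutral five-membered ring with the two nitrogens adjacent, C1 between C3 and C5, and the methyl group still on C3. What differs is the group on C5, an atom that gains a bond: a furan ring attached through a beta carbon in the 3-furyl member, a benzene ring with fluorine meta to the attachment point in the 3-fluorophenyl member. Either group stays on C5 in the product.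

Each structure is optimised at B3LYP-D3(BJ)/def2-SVP, and the harmonic frequencies are computed on it at the same level; for either member a barrier is the height above the reactant at its lowest located minimum; gaps of 1.0 kcal/mol or less are left uncalled; every barrier below is computed at B3LYP-D3(BJ)/def2-SVP in the gas phase; for the free energies every molecule counts as an ideal gas at 1 atm and 298.15 K.

In electronic energy one finds a barrier of 16.3 kcal/mol for the 3-furyl member and of 17.2 kcal/mol for the 3-fluorophenyl member: the two lie 0.9 kcal/mol apart, too close to call.

In free energy the barrier is 16.7 kcal/mol for the 3-furyl member and 17.9 kcal/mol for the 3-fluorophenyl member; the gap is 1.2 kcal/mol, and the lower barrier is the 3-furyl member's.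

The change from electronic energy to free energy moves the 3-furyl member's barrier by +0.4 kcal/mol and the 3-fluorophenyl member's by +0.7 kcal/mol: the gap (the 3-fluorophenyl member's barrier less the 3-furyl member's) goes from +0.9 kcal/mol to +1.2 kcal/mol and so moves by 0.3 kcal/mol.

Taking the counted pairs of the class together, 86 pairs of 59 reactions, the sizes of the moves have these medians: 0.7 kcal/mol for a barrier, 0.4 kcal/mol for a gap; for eight of ten gaps the move is 0.6 kcal/mol or less; 41 of the pairs have a gap that is called in electronic energy: in free energy the order is kept in 30 of these, turned round in none and too close to call in 11; this pair is one of those counted.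

With a further pair of the class in view, the gap in electronic energy stands for the gap in free energy, give or take 0.6 kcal/mol in eight cases of ten; a single barrier moves further, though by less than twice as much: 0.7 kcal/mol in the median against 0.4 kcal/mol; these numbers leave aside how near the harmonic treatment comes to the truth.

The gap of this pair moves by 0.3 kcal/mol, which lies within the 0.6 kcal/mol of eight in ten; too close to call in electronic energy, the pair's order is called in free energy: the 3-furyl member has the lower barrier.

How often such an estimate holds was counted on some computed cases of the class; for further cases it may hold less often.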